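Let me take the step as drawn: `N#Cc1ccc(S[C@@H]2SC[C@@H]([OH:2])[C@H](O)[C@H]2O)cc1.CN(C)c1cc[n+:3]([C:9](C)=O)cc1.CC(=O)[O-:1]>>C[C:9](=O)[O:2][C@@H]1CS[C@@H](Sc2ccc(C#N)cc2)[C@H](O)[C@H]1O.CC(=O)[OH:1].CN(C)c1cc[n:3]cc1`.

O2-C9 has to form. H2-O1 has to form. C9-N3 has to break. O2-H2 has to break. As drawn, the step is an acyl transfer from an acyl pyridinium ion to an alcohol, with a carboxylate taking the proton.

Now I read the partners. The substrate has a ring of six atoms, one of them sulfur. Three hydroxyl groups stand on that ring, and O2 with H2 is one of them. The carbon that bears O2 has a ring methylene group next to it, and that methylene group is bonded to the ring sulfur. A second sulfur, outside the ring, joins a ring carbon to a benzene ring with a cyano group.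

C9 carries a methyl group and a doubly bonded oxygen. It is bonded to N3, the ring nitrogen of the acetyl dimethylaminopyridinium, and N3 bears the formal positive charge. A dimethylamino group stands on the ring carbon opposite N3. O1 belongs to the acetate, which bears the formal negative charge. So O2 gives up H2 to O1 and takes C9 from N3.

What is open? How long is each of these bonds at the transition state? Which new bond has come further there, and which breaking bond? How high is the barrier? Where does the energy of the step finish?

I fix the outer pictures now. For the bonds that break, I note a C9-N3 length of 1.45 Å at the path's start and an O2-H2 distance of 1.00 Å at the reactant end of the path. For the bonds that form, I note O2-C9 of length 1.36 Å in the path's last minimum and an H2-O1 distance of 0.98 Å in the path's last minimum.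

Now the saddle point itself. The computed structure shows an O2-C9 distance of 1.98 Å and H2-O1 at 1.19 Å and C9-N3 at 1.51 Å and O2-H2 at 1.22 Å at the transition state.

Next I want the bond orders. The Wiberg bond orders were taken from GFN2-xTB. For the forming bonds I read an O2-C9 bond order of 0.31 in the transition state and an H2-O1 bond order of 0.45. For the breaking bonds I read a C9-N3 bond order of 0.86 and an O2-H2 bond order of 0.38.

I move on to the energy. How high is the climb? Counting starts at the path's first minimum, with gas-phase electronic energy; in that minimum the molecules lie together as one complex. Energies and structures rest on OrbMol v2, which is a neural network potential. The potential imitates ωB97M-V/def2-TZVPD. Electronic energies were corrected by a small network taught on like steps at the potential's target DFT level. The computation shows a barrier of 12.8 kcal/mol. The barrier is counted from a single conformer and arrangement of the partners, and a lower one may exist.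

One question remains. Where does the step finish? Computed, it comes out with a -14.0 kcal/mol reaction energy, from start to end of the path, with the products together as one complex. Zero-point energy is missing from the electronic energies, while a hydrogen moves in this step. The path ends with the pyridine off the carbon, and a shallow adduct in between cannot be ruled out at the reference level.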